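Student: How high is the barrier when `CC(C)=[N+]=[N-]` adds to `C=C(C)C`, and how far does the number depend on the level that is named with it?

Tutor: Let us read the structures before any energy. In `C[C:7](C)=[N+:8]=[N-:6]` the carbon C7 carries two methyl groups and is doubly bonded to N8, which bears the formal positive charge; the end nitrogen N6 bears the formal negative charge. In `C[C:4](C)=[CH2:3]` the carbon C4 also carries two methyl groups, while C3 is a plain methylene end. The product `C[C:7]1(C)[N:8]=[N:6][C:4](C)(C)[CH2:3]1` is a five-membered ring. To close it, the bond C7-C3 forms and the bond N6-C4 forms. Along the way C7-N8 drops to a single bond and C3-C4 drops to a single bond, and the product is drawn with a double bond between the two nitrogen atoms. Each of the two ring carbons next to a nitrogen keeps its pair of methyl groups, and the methylene carbon C3 lies between them.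

Now your question needs a convention. Here it is: what follows is electronic energy at B3LYP-D3(BJ)/def2-SVP in the gas phase wherever nothing else is named, with each barrier counted from the separated molecules. The saddle point and the minima on both sides were optimised at that level, and every other level is a single point on those geometries.

How high is the climb at the geometry's own level? For this step the calculation finds a 10.5 kcal/mol barrier in electronic energy above the separated molecules at B3LYP-D3(BJ)/def2-SVP in the gas phase. What comes back on the product side? The ring closure ends with a -36.2 kcal/mol reaction energy in electronic energy between the separate, relaxed molecules of the two sides at B3LYP-D3(BJ)/def2-SVP in the gas phase.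

Next, what does the second basis set give under the same functional? The single points yield a 9.5 kcal/mol barrier in electronic energy above the separated molecules at B3LYP-D3(BJ)/6-31G(d)//B3LYP-D3(BJ)/def2-SVP in the gas phase. Beside it stands a -39.5 kcal/mol reaction energy in electronic energy between the separate, relaxed molecules of the two sides at B3LYP-D3(BJ)/6-31G(d)//B3LYP-D3(BJ)/def2-SVP in the gas phase.

And the third level? There the step has a 15.9 kcal/mol barrier in electronic energy above the separated molecules at ωB97X-D/def2-TZVP//B3LYP-D3(BJ)/def2-SVP in the gas phase. Its product side comes with a -40.4 kcal/mol reaction energy in electronic energy between the separate, relaxed molecules of the two sides at ωB97X-D/def2-TZVP//B3LYP-D3(BJ)/def2-SVP in the gas phase. As for the shift against the geometry's own level, in electronic energy in the gas phase, the change from B3LYP-D3(BJ)/def2-SVP to ωB97X-D/def2-TZVP//B3LYP-D3(BJ)/def2-SVP raises the barrier, counted from the separated molecules, by 5.4 kcal/mol.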